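Which bonds have to be made and broken here? You read that off the drawn reaction: `CC[N+:6](=[CH2:8])[O-:4].CN(C)C(=O)[C:5]#[N:9]>>CC[N:6]1[CH2:8][N:9]=[C:5](C(=O)N(C)C)[O:4]1`. As drawn, from left to right, this step is a 1,3-dipolar cycloaddition of a nitrone to a nitrile.

Two bonds form, C8-N9 and O4-C5. And what breaks? You will find no atom leaving its partner, as drawn: C8-N6 drops to a single bond, and N9-C5 drops to a double bond. Now take the molecules one at a time. On the left stands the nitrone `[CH2:8]=[N+:6]([O-:4])CC`, with its methylene end at C8, a positive formal charge on N6, a negative formal charge on O4, and an ethyl group on N6. Beside it stands the nitrile `CN(C)C(=O)[C:5]#[N:9]`. What is attached to its cyano carbon C5? The carbonyl carbon of a dimethylamide group, and the cyano nitrogen N9 carries nothing else. On the right you have one molecule, `CC[N:6]1[CH2:8][N:9]=[C:5](C(=O)N(C)C)[O:4]1`, a neutral ring of five atoms: two carbons, two nitrogens and one oxygen. Where did the charges go? The product carries no formal charges. In it, C8 is a methylene carbon between N6 and N9, and C5 holds O4, N9 and the amide carbonyl carbon.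

Both levels are run on one set of geometries, from B3LYP-D3(BJ)/def2-SVP; the comparison is of electronic energies in the gas phase; by reaction energy is meant the difference between the separate, relaxed molecules of the two sides. The reaction energy of this step is -26.4 kcal/mol at M06-2X/def2-TZVP, -27.7 kcal/mol at ωB97M-V/def2-TZVP: a shift of -1.3 kcal/mol. For this class (67 counted steps), the shift has a median of -1.9 kcal/mol, eight of ten from -2.5 kcal/mol to -1.3 kcal/mol; among those counted, this step lies at the upper end of that span. As to a further step of the class, the estimate of the reaction energy at ωB97M-V/def2-TZVP is the value at M06-2X/def2-TZVP less 1.9 kcal/mol, allowing 0.6 kcal/mol, that span's farthest reach from its median; such a margin covers the move from one level to the other and says nothing of the error left at the second. For this step the rule yields -26.4 kcal/mol less 1.9 kcal/mol, that is -28.3 kcal/mol; at ωB97M-V/def2-TZVP the calculation gives -27.7 kcal/mol; the difference, 0.6 kcal/mol, is inside the margin.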